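The question is how high the barrier of `CS[C:9](=[S:6])[O:7][C@:4]1(C(F)(F)F)CCC[CH2:8]1>>CS[C:9]([SH:6])=[O:7].FC(F)(F)[C:4]1=[CH:8]CCC1` is, and on what that number depends. The reactant holds a five-membered carbon ring. C4 carries the trifluoromethyl group and O7, and its ring neighbour C8 carries H8. O7 leads to C9, which bears a sulfur-bound methyl group and the doubly bonded S6. Reading the two sides, H8-S6 forms, H8-C8 breaks and C4-O7 breaks. C8-C4 rises to a double bond, O7-C9 rises to a double bond and C9-S6 drops to a single bond. At the transition state the reacting atoms form a ring of six atoms. As drawn, from left to right, this step is a Chugaev elimination.

From the structures one would expect a single concerted hydrogen transfer with nothing charged generated. The forecaster reasoned that the tertiary centre at C4 should ease the loss of O7. It thought the trifluoromethyl group would disfavour positive character at C4 and blunt that help. The forecaster judged the balance to be a barrier somewhat below that of a simple secondary case. The forecaster reasoned that the gain of a carbonyl group should make the step run downhill in electronic energy.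

To give a number, note that unless something else is named, an energy here is an electronic energy at ωB97M-V/def2-TZVP on geometries from B3LYP-D3(BJ)/def2-SVP in the gas phase and a barrier is counted from the reactant at its lowest located minimum. The calculation then finds a barrier that comes to 36.1 kcal/mol in electronic energy above the reactant at its lowest located minimum at ωB97M-V/def2-TZVP//B3LYP-D3(BJ)/def2-SVP in the gas phase. The blind forecast of 36.0 kcal/mol for the barrier in electronic energy above the reactant at its lowest located minimum at ωB97M-V/def2-TZVP//B3LYP-D3(BJ)/def2-SVP in the gas phase came out 0.1 kcal/mol too low, which counts as a hit.

The minimum at the reactant end of the path is a starting point of its own, and from it the count gives a barrier that comes to 36.1 kcal/mol in electronic energy above the minimum at the reactant end of the path at ωB97M-V/def2-TZVP//B3LYP-D3(BJ)/def2-SVP in the gas phase.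

The same geometries can carry other levels of theory. The barrier in electronic energy above the reactant at its lowest located minimum in the gas phase, always with the saddle point and the minima on both sides as optimised at B3LYP-D3(BJ)/def2-SVP, comes to 29.0 kcal/mol at B3LYP-D3(BJ)/def2-SVP, 39.0 kcal/mol at M06-2X/6-31G(d), 38.1 kcal/mol at M06-2X/def2-TZVP, 33.2 kcal/mol at ωB97X-D/6-311+G(d,p) and 36.1 kcal/mol at ωB97M-V/def2-TZVP. Against the level of the geometries themselves, from B3LYP-D3(BJ)/def2-SVP to M06-2X/6-31G(d)//B3LYP-D3(BJ)/def2-SVP the barrier, counted from the reactant at its lowest located minimum, rises by 10.0 kcal/mol; both barriers are in electronic energy in the gas phase. Likewise, from B3LYP-D3(BJ)/def2-SVP to M06-2X/def2-TZVP//B3LYP-D3(BJ)/def2-SVP the barrier, counted from the reactant at its lowest located minimum, rises by 9.1 kcal/mol; both barriers are in electronic energy in the gas phase. In the third case, from B3LYP-D3(BJ)/def2-SVP to ωB97X-D/6-311+G(d,p)//B3LYP-D3(BJ)/def2-SVP the barrier, counted from the reactant at its lowest located minimum, rises by 4.2 kcal/mol; both barriers are in electronic energy in the gas phase.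

Two continuum solvents remain, each in two models. Going from the gas phase to a conductor-like polarizable continuum model of acetonitrile at B3LYP-D3(BJ)/def2-SVP, in electronic energy, lowers the barrier, counted from the reactant at its lowest located minimum, by 1.8 kcal/mol. With the second model of that solvent, going from the gas phase to the SMD (solvation model based on density) continuum model of acetonitrile at B3LYP-D3(BJ)/def2-SVP, in electronic energy, lowers the barrier, counted from the reactant at its lowest located minimum, by 2.1 kcal/mol. Toluene comes next, and going from the gas phase to a conductor-like polarizable continuum model of toluene at B3LYP-D3(BJ)/def2-SVP, in electronic energy, moves the barrier, counted from the reactant at its lowest located minimum, by 1.0 kcal/mol: the two values count as about the same. Finally, going from the gas phase to the SMD (solvation model based on density) continuum model of toluene at B3LYP-D3(BJ)/def2-SVP, in electronic energy, lowers the barrier, counted from the reactant at its lowest located minimum, by 1.1 kcal/mol.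

The step leads to a 2.3 kcal/mol reaction energy in electronic energy between the minima at the two ends of the path at ωB97M-V/def2-TZVP//B3LYP-D3(BJ)/def2-SVP in the gas phase. The same two ends give a 0.9 kcal/mol reaction energy in electronic energy between the minima at the two ends of the path at B3LYP-D3(BJ)/def2-SVP in the gas phase. The separate molecules give a 7.9 kcal/mol reaction energy in electronic energy between the separate, relaxed molecules of the two sides at ωB97M-V/def2-TZVP//B3LYP-D3(BJ)/def2-SVP in the gas phase. The blind forecast of -6.0 kcal/mol for the reaction energy in electronic energy between the separate, relaxed molecules of the two sides at ωB97M-V/def2-TZVP//B3LYP-D3(BJ)/def2-SVP in the gas phase came out 13.9 kcal/mol too low.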